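Start with the drawing: `CO[C:5](=O)[C@:3]1(C)[CH:9]=[CH:7][CH:8]=[C:1]1Br>>CO[C:5](=O)[C@H:9]1[C:3](C)=[C:1](Br)[CH:8]=[CH:7]1`. On the left the ring has five carbons. C3 is the quaternary corner, and it carries a methyl group and the ester group, whose carbonyl carbon is C5. On one side of C3 sits C1 with the bromine; on the other side sits C9, a plain ring carbon with one hydrogen. C9 is double-bonded to C7, and C1 is double-bonded to C8. On the right the ester group sits on C9, which keeps its hydrogen, while the methyl group stays on C3 and the bromine stays on C1. So C5-C9 forms and C5-C3 breaks. C3-C1 rises to a double bond, and so does C7-C8. C9-C7 drops to a single bond, and so does C8-C1.

The step drawn here, read from left to right, is a [1,5]-sigmatropic shift of an acyl group around a cyclopentadiene ring.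

From the structures one would expect no intermediate. The forecaster pictured the migrating carbon bridged between C3 and C9 all the way, and it concluded that the path would run in one stage through a single transition state. Breaking and making should then go in the same motion, so the two bonds would change together. The forecaster reasoned that the ester carbonyl would bring the cost below that of a methyl shift. It argued that two bonds stretched at once on a five-membered ring would still have a price. The forecaster expected a slightly more stable diene on the right, and it reasoned that the transition state would then be central.

In what follows, energies are given in electronic energy at B3LYP-D3(BJ)/def2-SVP in the gas phase, unless something else is named, and a barrier is counted from the minimum at the reactant end of the path. For the bonds, the bond orders are of Wiberg's kind, in the IAO basis.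

Keep your eye on C5 and its two ring neighbours, C3 and C9. 1% into the stretch of the path in which the bonds change, the electronic energy at B3LYP-D3(BJ)/def2-SVP in the gas phase stands at 8.7 kcal/mol above the minimum at the reactant end of the path; C5-C9 is 2.23 Å long (bond order 0.06), C5-C3 is 1.57 Å long (0.86).

How many stages does the path have? The blind forecast that the path would run in one stage holds: the path has a single stage.

Where does the transition state lie? The transition state comes at 45% of the stretch of the path in which the bonds change. The blind forecast that the transition state would be central holds: judged by how far the bond changes have come at the transition state, 49% on average (under 40% early, over 60% late), the transition state is central; the per cent of the stretch says where it lies on the way, which is another measure.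

How high is the climb? The calculation gives a barrier of 29.9 kcal/mol in electronic energy above the minimum at the reactant end of the path at ωB97M-V/def2-TZVP//B3LYP-D3(BJ)/def2-SVP in the gas phase. Beside it stands a barrier of 27.7 kcal/mol in electronic energy above the minimum at the reactant end of the path at B3LYP-D3(BJ)/def2-SVP in the gas phase. The blind forecast of 28.0 kcal/mol for the barrier in electronic energy above the minimum at the reactant end of the path at B3LYP-D3(BJ)/def2-SVP in the gas phase came out 0.3 kcal/mol too high, which counts as a hit.

What of the timing at C5? The blind forecast that the two bonds would change together along the path is left without a verdict here.

Look once more at C5-C9 and C5-C3. 77% into the stretch of the path in which the bonds change, the electronic energy at B3LYP-D3(BJ)/def2-SVP in the gas phase stands at 11.8 kcal/mol above the minimum at the reactant end of the path; C5-C9 is 1.59 Å long (bond order 0.84), C5-C3 is 2.18 Å long (0.08). The point at 77% of that stretch is not the path's end: its energy stands 15.5 kcal/mol above the minimum at the product end of the path. The step has a -3.7 kcal/mol reaction energy in electronic energy between the minima at the two ends of the path at B3LYP-D3(BJ)/def2-SVP in the gas phase.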